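`COC[N:6]=[N+:2]=[N-:7].c1coc([C:5]#[CH:3])n1>>COC[n:6]1[n:2][n:7][c:5](-c2ncco2)[cH:3]1`

`C=CC[N:6]=[N+:2]=[N-:7].c1coc([C:5]#[CH:3])n1>>C=CC[n:6]1[n:2][n:7][c:5](-c2ncco2)[cH:3]1`

The two reactions shown share their class: either one, taken from left to right as drawn, is a 1,3-dipolar cycloaddition of an azide to an alkyne.

Same in the methoxymethyl member and the allyl member: the alkyne, with hydrogen on its terminal C3 and with C5 bonded to the oxazole ring, at the carbon between ring oxygen and ring nitrogen. Each left-hand side is this alkyne plus an organic azide, the chain N6, N2, N7, with N2 formally positive and N7 formally negative. Each right-hand side is one molecule, a triazole: a five-membered ring of N6, N2, N7, C5 and C3, with the oxazole ring on C5 and hydrogen on C3. New on the right are two bonds, N6-C3 and N7-C5. Gone are the triple bond C3-C5 and the double bonds N6-N2 and N2-N7: each of these atom pairs is a ring bond on the right. The two formal charges are gone as well. The changed group is the one on N6. In the methoxymethyl member it is a methylene bonded to an oxygen that bears a methyl; in the allyl member it is a methylene bonded to a carbon-carbon double bond. On both sides that methylene sits directly on N6, an atom with a new bond, and the oxygen or the double bond stands one atom beyond it.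

The structures of reactants and products were optimised once, in the gas phase, and both media use them; lower means more negative or less positive, and a lower member is named only where the two differ by more than 1.0 kcal/mol; the reaction energies compared are electronic ones, from the single level B3LYP-D3(BJ)/def2-SVP; for both members the reaction energy is taken between the separate, relaxed molecules of the two sides, right-hand side less left-hand side.

The reaction energies in the gas phase are -77.5 kcal/mol (the methoxymethyl member) and -78.3 kcal/mol (the allyl member); the two differ by 0.8 kcal/mol: too close to call.

In a conductor-like polarizable continuum model of acetonitrile the reaction energy of the methoxymethyl member is -78.5 kcal/mol and that of the allyl member -79.7 kcal/mol; the two differ by 1.2 kcal/mol, with the allyl member the lower.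

The difference, the allyl member's reaction energy less the methoxymethyl member's, is itself a reaction energy: that of a formal exchange, the allyl member's reaction run forwards and the methoxymethyl member's run backwards.

The shifts from the gas phase to the conductor-like model of acetonitrile are -1.0 kcal/mol (the methoxymethyl member) and -1.4 kcal/mol (the allyl member): the difference goes from -0.8 kcal/mol to -1.2 kcal/mol, a change of 0.4 kcal/mol.

In this class, where 420 pairs of 327 reactions are counted, this change of medium shifts a reaction energy by 1.2 kcal/mol and the difference within a pair by 0.4 kcal/mol, median sizes; in eight pairs out of ten the difference changes by at most 1.0 kcal/mol; 264 pairs can be ranked in the gas phase, and in the conductor-like model of acetonitrile the ranking is unchanged in 215, reversed in 1 and lost, as too close, in 48; this pair is one of the pairs counted for the class.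

If a further pair from the class is to be judged, take the difference in the conductor-like model of acetonitrile to be its value in the gas phase: within 1.0 kcal/mol of that value eight times out of ten; of the 264 ranked pairs the ranking survives in 215; one reaction energy alone shifts by 1.2 kcal/mol in the median, at least double the 0.4 kcal/mol of a difference; the counts compare one setting with the other and give no verdict on the continuum model.

This pair: a change of 0.4 kcal/mol in the difference, within the 1.0 kcal/mol that covers eight pairs in ten; no ranking can be given in the gas phase; in the conductor-like model of acetonitrile the allyl member is the lower.

How often such an estimate holds was counted on some computed cases of the class; for further cases it may hold less often.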